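Which bonds are made and broken in `CCOC(=O)/[CH:4]=[CH:6]\[CH2:5][N:3]=[N+:7]=[N-:1]>>CCOC(=O)[C@@H:4]([CH:6]=[CH2:5])[N:1]=[N+:7]=[N-:3]`, and what sits at the reacting atoms? As drawn, from left to right, this step is a [3,3]-sigmatropic shift of an allylic azide (Winstein rearrangement). The bond N1-C4 has to form and the bond N3-C5 has to break. The reactant is an open chain with an ethyl ester at one end. The carbonyl carbon of that ester is joined to C4, C4 is doubly bonded to C6, and C6 is singly bonded to C5, a methylene carbon that carries the azide through N3. C4 and C6 bear one hydrogen each, and the carbonyl carbon and C5 are drawn cis across their double bond. In the azide, N3 bears C5 and no formal charge, the central atom N7 bears the formal positive charge, and the terminal atom N1 bears the formal negative charge. The six reacting atoms are C4, C6, C5, N3, N7 and N1, bonded in that order, so the two atoms of the new bond stand at the ends of this chain. The ethyl ester lies outside these six atoms and is drawn alike on both sides of the arrow. C5-C6 rises to a double bond, and C6-C4 drops to a single bond. N3-N7 and N7-N1 are drawn as double bonds on both sides of the arrow. The product is an isomer of the reactant with a new vinyl group made of C6 and C5, the latter now a terminal methylene. C4 is a stereocentre as drawn, bearing N1, the ester group, C6 and one hydrogen. N3 is now the terminal nitrogen and bears the formal negative charge, and N1 bears none. Barriers from the reactant at its lowest located minimum, in electronic energy, in the gas phase, on geometries optimised at B3LYP-D3(BJ)/def2-SVP. 28.4 kcal/mol at B3LYP/def2-SVP, 26.7 kcal/mol at B3LYP-D3(BJ)/def2-SVP: this step's barrier moves by -1.7 kcal/mol between the two. Among the 54 steps of its class computed alike the median move is -2.7 kcal/mol; between -3.1 kcal/mol and -2.2 kcal/mol lie eight of ten: this step lies over the upper end of that span. In eight of ten or more of these steps the class's median, added to the barrier at B3LYP/def2-SVP, gave the barrier at B3LYP-D3(BJ)/def2-SVP to within 0.5 kcal/mol: on a next step of the class computed alike allow for that much. This step's own sum, 25.7 kcal/mol, misses its barrier at B3LYP-D3(BJ)/def2-SVP by 1.0 kcal/mol: more than the allowance; without the median added the miss is 1.7 kcal/mol; this step is itself among the 54 steps counted.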